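Notes to self on this step: `C[NH:9][CH:8](N)[N:3]=[C:4](N)N>>C[NH:9][C:4](N)(N)/[N:3]=[CH:8]/N`.

The forecaster thought of this as a shift of nitrogen across a carbon-nitrogen-carbon linkage. Reading the drawing makes that concrete. In the reactant, C8 carries the methylamino nitrogen N9, an amino group, one hydrogen and N3, and N3 is doubly bonded to C4, which bears two further amino groups. In the product, N9 is bound to C4, so C4 carries four nitrogens, and C8 keeps its amino group and its hydrogen and is doubly bonded to N3. N9 has to travel from C8 to C4, and those two carbons are both attached to N3. The methyl group comes along with N9, and N9 keeps its own hydrogen. So N9-C4 forms and C8-N9 breaks, while C4-N3 drops to a single bond and C8-N3 rises to a double bond.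

The forecaster pictured N9, C8, N3 and C4 in a four-membered ring at the transition state, and it reasoned that this ring would make the shift costly. The forecaster reasoned that the reactant would keep its delocalization over the three nitrogens around C4, while the product would offer only a simple formamidine unit at C8. It also thought the four nitrogens on the saturated C4 would repel one another through their lone pairs. The forecaster concluded that the step should be clearly endothermic. From that one would expect a late transition state. The forecaster expected the forming bond to be already short and the breaking bond to be stretched there. The forecaster expected the breaking bond to stand somewhat longer than the forming one at that point. It concluded that the four-membered ring and the lost delocalization should together make a costly climb.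

Now to the calculation. It locates a saddle point with a single imaginary frequency of 350i cm-1. C8-N9 makes up 74% of the stretching of the two forming and breaking bonds in the imaginary mode, and N9-C4 makes up 26% of the stretching of the two forming and breaking bonds in the imaginary mode.

How far does the breaking bond stretch? The reactant has a C8-N9 distance of 1.48 Å at the reactant end of the path, and the saddle point has a C8-N9 distance of 1.72 Å at the transition state. The forecast of 2.05 Å for C8-N9 came out 0.33 Å too long.

And the forming bond? On the other side of the ring the optimised structure has an N9-C4 distance of 1.66 Å. The forecast of 1.88 Å for N9-C4 came out 0.22 Å too long. The far end of the path has an N9-C4 distance of 1.47 Å at the product end of the path.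

Now the energy. Unless something else is named, an energy here is an electronic energy at M06-2X/def2-TZVP on geometries from B3LYP-D3(BJ)/def2-SVP in the gas phase, and a barrier is counted from the minimum at the reactant end of the path. For the step as a whole the calculation has an 8.7 kcal/mol reaction energy in electronic energy between the minima at the two ends of the path at M06-2X/def2-TZVP//B3LYP-D3(BJ)/def2-SVP in the gas phase. How high is the climb to the saddle point? Here the computed answer is a barrier of 53.8 kcal/mol in electronic energy above the minimum at the reactant end of the path at M06-2X/def2-TZVP//B3LYP-D3(BJ)/def2-SVP in the gas phase. The blind forecast of 39.0 kcal/mol for the barrier in electronic energy above the minimum at the reactant end of the path at M06-2X/def2-TZVP//B3LYP-D3(BJ)/def2-SVP in the gas phase came out 14.8 kcal/mol too low.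

Charges and bonding come next. By bond order is meant the Wiberg bond order in the IAO basis, by charge the IAO charge, at B3LYP-D3(BJ)/def2-SVP. For the migrating nitrogen, the two points on the path give a charge of -0.40 e on N9 at the reactant end of the path and a charge of -0.26 e on N9 at the transition state. The carbon that receives it shows a charge of 0.36 e on C4 at the reactant end of the path and a charge of 0.43 e on C4 at the transition state. The carbon it leaves shows a charge of 0.19 e on C8 at the reactant end of the path and a charge of 0.23 e on C8 at the transition state.

How far has each bond come at the saddle point? The new bond shows an N9-C4 bond order of 0.70, and the old one shows a C8-N9 bond order of 0.64. The two bonds around N3 stand at a C4-N3 bond order of 1.11 and a C8-N3 bond order of 1.19. N9-C4 has made 73% of its change in bond order, and C8-N9 has made 34% of its change in bond order. On average the two forming and breaking bonds stand at 53% of their change in bond order, with a synchronicity of 0.64 at the transition state. Along the path the bonds change in one stage, and along the path N9-C4 changes before C8-N9. The blind forecast that the transition state would be late does not hold: this is a central transition state.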